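Start with what sits on the reacting atoms. One molecule is `C=C[N:5]=[N+:8]=[N-:7]`: N5 carries the vinyl group, N8 is the middle nitrogen, and N7 is the terminal nitrogen. The other is `CO[C:6](C)=[CH2:4]`: C6 carries a methoxy group and a methyl group, and C4 is a methylene end.

Which ends can meet? You have two ways of pairing them. One is drawn as `C=C[N:5]=[N+:8]=[N-:7].CO[C:6](C)=[CH2:4]>>C=C[N:5]1[N:8]=[N:7][C@@:6](C)(OC)[CH2:4]1`. Here N5-C4 and N7-C6 form, and this is the substituted carbon at terminal nitrogen path. The other is drawn as `C=C[N:5]=[N+:8]=[N-:7].CO[C:6](C)=[CH2:4]>>C=C[N:5]1[N:8]=[N:7][CH2:4][C@:6]1(C)OC`. Here N5-C6 and N7-C4 form, and this is the substituted carbon at substituted nitrogen path. Either way, C4-C6 and N5-N8 drop to single bonds and a five-membered ring closes.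

What would you expect from the drawings alone? The forecaster reasoned that the oxygen lone pair would push density onto C4 and make it the nucleophilic end. It reasoned that the oxygen would stabilise any positive charge developing at C6. The forecaster thought that the azide would be the acceptor partner, with N7 as its electrophilic end and N5 as its more nucleophilic end. The forecaster judged that joining C4 to N7 and C6 to N5 would be the favourable pairing. The forecaster argued that the other pairing would oppose the natural polarisation of both partners. The forecaster expected that the substituted carbon at substituted nitrogen path would have the lower barrier by a comfortable margin.

Here you need a convention for the energies: unless the sentence names something else, read every energy as electronic energy at ωB97M-V/def2-TZVP on geometries from B3LYP-D3(BJ)/def2-SVP in the gas phase and every barrier as measured from the separated molecules. Now the barriers: the blind forecast that the substituted carbon at substituted nitrogen path would have the lower barrier holds: the barrier in electronic energy above the separated molecules at ωB97M-V/def2-TZVP//B3LYP-D3(BJ)/def2-SVP in the gas phase on the substituted carbon at terminal nitrogen path, 27.7 kcal/mol, is higher than that on the substituted carbon at substituted nitrogen path, 20.9 kcal/mol. The blind forecast of 5.0 kcal/mol for the gap by which the substituted carbon at substituted nitrogen path would lie below the other, both barriers taken in electronic energy above the separated molecules at ωB97M-V/def2-TZVP//B3LYP-D3(BJ)/def2-SVP in the gas phase, came out 1.8 kcal/mol too small, which counts as a hit.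

What do the two transition states look like? Keep one convention in mind as you read them: the bond orders are of Wiberg's kind, in the IAO basis, at B3LYP-D3(BJ)/def2-SVP. Take the substituted carbon at terminal nitrogen path, where the reacting atoms form a ring of five atoms. Its saddle point shows N5-C4 at 2.14 Å and N7-C6 at 2.20 Å at the transition state of the substituted carbon at terminal nitrogen path. How far have these two bonds come? N5-C4 stands at 34% of its change in bond order, and N7-C6 stands at 33% of its change in bond order.

Now turn to the substituted carbon at substituted nitrogen path, which also has a ring of five reacting atoms. The optimised saddle point has N5-C6 at 2.30 Å and N7-C4 at 2.04 Å at the transition state of the substituted carbon at substituted nitrogen path. Ask the same question of these bonds. N5-C6 stands at 24% of its change in bond order, and N7-C4 stands at 44% of its change in bond order. Put those two figures beside each other: at the transition state of the substituted carbon at substituted nitrogen path, N5-C6 is less advanced than N7-C4. And where do the saddle points stand along their paths? The transition state is early in both paths.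

Set the two paths side by side. In the calculation, the barrier in electronic energy above the separated molecules at ωB97M-V/def2-TZVP//B3LYP-D3(BJ)/def2-SVP in the gas phase of the substituted carbon at terminal nitrogen path lies 6.8 kcal/mol above that of the substituted carbon at substituted nitrogen path. The substituted carbon at substituted nitrogen path is favoured over the substituted carbon at terminal nitrogen path, of the paths computed.

And what about the products? The reaction energy in electronic energy between the separate, relaxed molecules of the two sides at ωB97M-V/def2-TZVP//B3LYP-D3(BJ)/def2-SVP in the gas phase on the substituted carbon at substituted nitrogen path, -31.3 kcal/mol, and that on the substituted carbon at terminal nitrogen path, -30.8 kcal/mol, are about the same.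

One more look at the barriers, this time from the geometry calculation: the barrier in electronic energy above the separated molecules at B3LYP-D3(BJ)/def2-SVP in the gas phase on the substituted carbon at terminal nitrogen path, 20.3 kcal/mol, is higher than that on the substituted carbon at substituted nitrogen path, 13.6 kcal/mol.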